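`C[C:5](C)=[C:8]=O.COC[C:2]#[C:6]C`

Which bonds among C2, C5, C6 and C8 have to be made and broken in `C[C:5](C)=[C:8]=O.COC[C:2]#[C:6]C>>COC[C:2]1=[C:6](C)[C:8](=O)[C:5]1(C)C`?

As drawn, from left to right, this step is a [2+2] cycloaddition of a ketene with an alkyne to a cyclobutenone.

Two bonds form: C5-C2 and C8-C6. No bond breaks outright. C5-C8, a double bond in the ketene, drops to a single bond. C6-C2, a triple bond in the alkyne, drops to a double bond.

Which molecule brings which atoms? The ketene `C[C:5](C)=[C:8]=O` brings C5 and C8, the two carbons of its cumulated chain. The alkyne `C[C:6]#[C:2]COC` brings C2 and C6, the two ends of its triple bond.

What sits at these four atoms? C5 carries two methyl groups, and C8 carries the ketene's oxygen. C6 carries a methyl group, and C2 carries a methoxymethyl group, so the two ends of the alkyne are different.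

Which end meets which? The carbon with two methyl groups is joined to the carbon with the methoxymethyl group, and the carbon with the oxygen is joined to the carbon with one methyl group.

What is the product? The compound `COC[C:2]1=[C:6](C)[C:8](=O)[C:5]1(C)C` is one molecule built on a four-membered ring of carbons, with a ketone group and a carbon-carbon double bond in that ring. C5, a doubly bonded carbon in the ketene, is a saturated ring carbon here.

The level is B3LYP-D3(BJ)/def2-SVP in the gas phase, for geometries and harmonic frequencies too; throughout this class two molecules become one; the two reaction energies told here are taken between the separate, relaxed molecules of the two sides, as the product side's energy less the reactant side's; 298.15 K, every species an ideal gas at 1 atm.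

The electronic reaction energy of this step, -47.3 kcal/mol, becomes -29.8 kcal/mol in free energy: the correction amounts to +17.5 kcal/mol.

The entropy term alone comes to +15.0 kcal/mol: the product is one molecule where two moved and turned freely, and that motion is now vibration; beside the entropy term stands +2.5 kcal/mol of zero-point energy and thermal enthalpy.

Taking every class together, over 22,021 computed steps in which two molecules become one, none larger than 28 non-hydrogen atoms, the median of the corrections is +18.1 kcal/mol and four in five fall between +16.1 kcal/mol and +19.7 kcal/mol; without a class to go by, the estimate is the electronic reaction energy plus 18.1 kcal/mol, give or take 2.0 kcal/mol. That margin comes from the classes counted, most of them cycloadditions, and does not hold for every class: many steps that join two molecules add only about 15 kcal/mol.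

For the 76 steps counted in this class alone the correction has a median of +15.9 kcal/mol and spans +15.0 kcal/mol to +17.3 kcal/mol in four cases of five; this step's own correction lies over that range.

The class's rule gives a further step's reaction energy in free energy as its electronic reaction energy plus 15.9 kcal/mol, give or take 1.4 kcal/mol, that range's farthest reach from its median; both margins are on the correction between the two kinds of energy, neither on the level's own error.

The coarser rule, worked on this step, gives -29.2 kcal/mol where the calculation has -29.8 kcal/mol: 0.6 kcal/mol apart, inside the coarser rule's margin of 2.0 kcal/mol.

With the class's median instead, -47.3 kcal/mol plus 15.9 kcal/mol makes -31.4 kcal/mol, 1.6 kcal/mol away from the computed -29.8 kcal/mol, outside the class's margin of 1.4 kcal/mol; of the two the rule by the count of molecules lands nearer.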